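`FC(F)(F)[C:1](=[O:8])[O:5][CH2:3][CH2:6]C(F)(F)F`

C1 carries a trifluoromethyl group and is bonded to both O8 and O5. O5 is bonded to the methylene carbon C3. C3 is joined to C6, which carries H6 and a second trifluoromethyl group. As drawn, the step is `FC(F)(F)[C:1](=[O:8])[O:5][CH2:3][CH2:6]C(F)(F)F>>FC(F)(F)[C:1]([OH:8])=[O:5].FC(F)(F)[CH:6]=[CH2:3]`.

The step drawn here, read from left to right, is an ester pyrolysis (syn elimination of an acid from a carboxylic or carbonic ester).

Which bonds change? H6-O8 forms, H6-C6 breaks and C3-O5 breaks. C6-C3 rises to a double bond, O5-C1 rises to a double bond and C1-O8 drops to a single bond. The reacting atoms form a ring of six atoms in the transition state.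

How high should the climb be? The forecaster reasoned that the trifluoromethyl group on C1 would make the ester a much better leaving carboxylate. One would then expect a lower barrier than for a plain ester. The forecaster thought that the trifluoromethyl group on C6 would work against the reaction. It reasoned that this group would pull electron density from C6 and destabilise positive character at C3. The forecaster judged that the two effects would partly cancel, and that the barrier should lie a little below that of a simple ethyl ester.

And what should the step cost overall? The forecaster reasoned that the step would trade two sigma bonds for a carbon-carbon pi bond and an oxygen-hydrogen bond. The electron-poor alkene would be slightly less stabilised than an ordinary terminal alkene, and the strong acid should be comfortably stable. The forecaster concluded that the electronic reaction energy would be modestly uphill.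

Now the saddle point itself. One convention comes first: barriers are counted from the reactant at its lowest located minimum; unless something else is named they are given in electronic energy, in the gas phase, at ωB97M-V/def2-TZVP//B3LYP-D3(BJ)/def2-SVP. Here the calculation gives a barrier of 50.2 kcal/mol in electronic energy above the reactant at its lowest located minimum at ωB97M-V/def2-TZVP//B3LYP-D3(BJ)/def2-SVP in the gas phase. The blind forecast of 43.0 kcal/mol for the barrier in electronic energy above the reactant at its lowest located minimum at ωB97M-V/def2-TZVP//B3LYP-D3(BJ)/def2-SVP in the gas phase came out 7.2 kcal/mol too low.

From where else can the count begin? The minimum at the reactant end of the path is a starting point of its own, and from it the climb comes out as a barrier of 50.2 kcal/mol in electronic energy above the minimum at the reactant end of the path at ωB97M-V/def2-TZVP//B3LYP-D3(BJ)/def2-SVP in the gas phase.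

What do other levels give on the same structures? On the geometries optimised at B3LYP-D3(BJ)/def2-SVP, the saddle point's and those of the minima on both sides, the barrier in electronic energy above the reactant at its lowest located minimum in the gas phase comes to 47.0 kcal/mol at B3LYP-D3(BJ)/def2-SVP, 49.5 kcal/mol at B3LYP-D3(BJ)/6-31G(d), 56.4 kcal/mol at M06-2X/6-31G(d), 49.9 kcal/mol at ωB97X-D/6-311+G(d,p) and 50.2 kcal/mol at ωB97M-V/def2-TZVP. Taken one by one, set against B3LYP-D3(BJ)/def2-SVP, B3LYP-D3(BJ)/6-31G(d)//B3LYP-D3(BJ)/def2-SVP raises the barrier, counted from the reactant at its lowest located minimum, by 2.5 kcal/mol, both in electronic energy in the gas phase. Next in the row, set against B3LYP-D3(BJ)/def2-SVP, M06-2X/6-31G(d)//B3LYP-D3(BJ)/def2-SVP raises the barrier, counted from the reactant at its lowest located minimum, by 9.4 kcal/mol, both in electronic energy in the gas phase. Last in the row, set against B3LYP-D3(BJ)/def2-SVP, ωB97X-D/6-311+G(d,p)//B3LYP-D3(BJ)/def2-SVP raises the barrier, counted from the reactant at its lowest located minimum, by 2.9 kcal/mol, both in electronic energy in the gas phase.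

Does a surrounding medium move the saddle point? Going from the gas phase to a conductor-like polarizable continuum model of acetonitrile at B3LYP-D3(BJ)/def2-SVP, in electronic energy, moves the barrier, counted from the reactant at its lowest located minimum, by 0.2 kcal/mol, which counts as about the same, and going from the gas phase to the SMD (solvation model based on density) continuum model of acetonitrile at B3LYP-D3(BJ)/def2-SVP, in electronic energy, moves the barrier, counted from the reactant at its lowest located minimum, by 0.1 kcal/mol, which counts as about the same. A second solvent comes next: going from the gas phase to a conductor-like polarizable continuum model of toluene at B3LYP-D3(BJ)/def2-SVP, in electronic energy, moves the barrier, counted from the reactant at its lowest located minimum, by 0.1 kcal/mol, which counts as about the same, and going from the gas phase to the SMD (solvation model based on density) continuum model of toluene at B3LYP-D3(BJ)/def2-SVP, in electronic energy, moves the barrier, counted from the reactant at its lowest located minimum, by 0.1 kcal/mol, which counts as about the same.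

Where does the step lead? The path ends at a 16.7 kcal/mol reaction energy in electronic energy between the minima at the two ends of the path at ωB97M-V/def2-TZVP//B3LYP-D3(BJ)/def2-SVP in the gas phase. The geometry's own level has a 17.6 kcal/mol reaction energy in electronic energy between the minima at the two ends of the path at B3LYP-D3(BJ)/def2-SVP in the gas phase. The separated products come to a 20.2 kcal/mol reaction energy in electronic energy between the separate, relaxed molecules of the two sides at ωB97M-V/def2-TZVP//B3LYP-D3(BJ)/def2-SVP in the gas phase. The blind forecast of 12.0 kcal/mol for the reaction energy in electronic energy between the separate, relaxed molecules of the two sides at ωB97M-V/def2-TZVP//B3LYP-D3(BJ)/def2-SVP in the gas phase came out 8.2 kcal/mol too low.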